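Note to self: read the drawn structures first. `c1(O)c2c(ccc1)C[C@H](CC2)[N:6](CCCCNC(=O)c1ccc(-c2ccccc2)cc1)C.C(NC)([CH2:5][Cl:7])=O>>CNC(=O)[CH2:5][N@+:6](C)(CCCCNC(=O)c1ccc(-c2ccccc2)cc1)[C@H]1CCc2c(O)cccc2C1.[Cl-:7]`. N6 carries a methyl group, a methylene chain ending in an amide, and a ring carbon of the bicyclic part, whose benzene ring has the hydroxyl group. C5 is a methylene group standing between Cl7 and the amide carbonyl, and the nitrogen of that amide bears a methyl group. Both partners are neutral as drawn. N6-C5 forms and C5-Cl7 breaks. In the product N6 bears four carbon groups and a positive formal charge, and Cl7 is a chloride ion. The drawing shows a displacement of halide from an alkyl halide by a tertiary amine.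

What would one make of this from the structures? The forecaster reasoned that two neutral partners would separate charge here. It expected the carbonyl next to C5 to activate that carbon. The forecaster thought that the amide hydrogen of the chloroacetamide would stabilise the growing chloride. The forecaster judged that the three carbon groups on N6 would exact a cost at the five-coordinate carbon. The forecaster concluded that the activation and the help at the chlorine would moderate the barrier. The forecaster pictured a late transition state with C5-Cl7 greatly stretched and N6-C5 fairly short.

Now the saddle point itself. The computed structure has lengths of 2.08 Å for N6-C5 and 2.31 Å for C5-Cl7 at the saddle point. The geometry around C5 shows N6-C5-Cl7 at 168° in the transition structure. For scale, the calculation finds C5-Cl7 at 1.79 Å at the path's reactant end and N6-C5 measuring 1.50 Å in the path's last minimum. Taking the forming bond: the blind guess of 2.00 Å for N6-C5 in the transition structure was 0.08 Å too short. The forecast of 2.40 Å for C5-Cl7 ended up 0.09 Å too long.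

Next, the bonding at that same point. Charges and Wiberg bond orders are those of GFN2-xTB. The saddle point carries a bond order of 0.35 for N6-C5 in the transition structure and a bond order of 0.50 for C5-Cl7. Which partner gives electrons? The substrate has given up charge at the saddle point, and the chloroacetamide has taken up charge at the transition state.

Last question: how high is the step? OrbMol v2 (a neural network potential) provided the energies and geometries. Barriers start from the complex of both partners, as gas-phase free energy (298 K and 1 atm, low modes treated after Grimme), except where stated. The step comes out with a 30.9 kcal/mol barrier. The blind forecast of 23.0 kcal/mol for the barrier was 7.9 kcal/mol too low. The path was traced from a single starting conformer. The potential imitates ωB97M-V/def2-TZVPD.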